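Let us start with what is drawn. The reactant `C[C:8]([O:9][C@H:5](C(F)F)[CH:4]=[CH2:6])=[CH2:3]` has O9 in the middle, joined on one side to C8 and on the other to C5. C8 carries a methyl group and the methylene C3 as its double-bond partner. C5 carries a difluoromethyl group and the vinyl unit made of C4 and C6. Going to `C[C:8](=[O:9])[CH2:3][CH2:6]/[CH:4]=[CH:5]\C(F)F`, C3-C6 forms and O9-C5 breaks. C8-O9 rises to a double bond and so does C5-C4, while C3-C8 drops to a single bond and C4-C6 drops to a single bond. At the transition state the reacting atoms form a ring of six atoms, and its shape is a boat.

What would one say from the structures alone? The forecaster reasoned that a boat arrangement should cost extra over a chair because the two three-atom parts are eclipsed. It reasoned that C5 would carry some positive character at the transition state, and that the difluoromethyl group there should push the barrier up somewhat. For the reaction energy, the forecaster argued that trading a carbon-carbon double bond for a carbonyl should be a strongly favourable exchange. It thought the methyl ketone would help further, and that the cis alkene would take a bit back.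

Now we need a convention, so we write it in the corner of the board: energies are given in electronic energy at ωB97M-V/def2-TZVP//B3LYP-D3(BJ)/def2-SVP in the gas phase, unless something else is named, and a barrier is counted from the reactant at its lowest located minimum. With that zero, we find a 35.4 kcal/mol barrier in electronic energy above the reactant at its lowest located minimum at ωB97M-V/def2-TZVP//B3LYP-D3(BJ)/def2-SVP in the gas phase. On the height of the climb, the blind forecast of 34.0 kcal/mol for the barrier in electronic energy above the reactant at its lowest located minimum at ωB97M-V/def2-TZVP//B3LYP-D3(BJ)/def2-SVP in the gas phase lies 1.4 kcal/mol under the calculated value and counts as a hit. For the two ends of the step we write down a -20.7 kcal/mol reaction energy in electronic energy between the separate, relaxed molecules of the two sides at ωB97M-V/def2-TZVP//B3LYP-D3(BJ)/def2-SVP in the gas phase. The blind forecast of -20.0 kcal/mol for the reaction energy in electronic energy between the separate, relaxed molecules of the two sides at ωB97M-V/def2-TZVP//B3LYP-D3(BJ)/def2-SVP in the gas phase lies 0.7 kcal/mol over the calculated value and counts as a hit.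

The same saddle point also has another starting point. Counting from the end of the path itself, we get a 30.8 kcal/mol barrier in electronic energy above the minimum at the reactant end of the path at ωB97M-V/def2-TZVP//B3LYP-D3(BJ)/def2-SVP in the gas phase.

Next we keep the geometries and change the level: on the geometries optimised at B3LYP-D3(BJ)/def2-SVP, the saddle point's and those of the minima on both sides, the barrier in electronic energy above the reactant at its lowest located minimum in the gas phase comes to 28.0 kcal/mol at B3LYP-D3(BJ)/def2-SVP, 35.0 kcal/mol at M06-2X/6-311+G(d,p), 36.3 kcal/mol at M06-2X/def2-TZVP, 31.3 kcal/mol at PBE0-D3(BJ)/def2-TZVP and 35.4 kcal/mol at ωB97M-V/def2-TZVP. Written as a shift, set against B3LYP-D3(BJ)/def2-SVP, PBE0-D3(BJ)/def2-TZVP//B3LYP-D3(BJ)/def2-SVP raises the barrier, counted from the reactant at its lowest located minimum, by 3.3 kcal/mol, both in electronic energy in the gas phase. Likewise, set against B3LYP-D3(BJ)/def2-SVP, M06-2X/def2-TZVP//B3LYP-D3(BJ)/def2-SVP raises the barrier, counted from the reactant at its lowest located minimum, by 8.3 kcal/mol, both in electronic energy in the gas phase.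

The medium comes at the end. For acetonitrile, going from the gas phase to the SMD (solvation model based on density) continuum model of acetonitrile at B3LYP-D3(BJ)/def2-SVP, in electronic energy, moves the barrier, counted from the reactant at its lowest located minimum, by 0.4 kcal/mol, which counts as about the same. For toluene, going from the gas phase to the SMD (solvation model based on density) continuum model of toluene at B3LYP-D3(BJ)/def2-SVP, in electronic energy, moves the barrier, counted from the reactant at its lowest located minimum, by 0.6 kcal/mol, which counts as about the same.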